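The configuration at every stereocentre and the groups on the ring stay the same on both sides of this step, and a single drawing serves for both ends: `C(C(F)(F)F)C[C@@H:5](C#CC(C)(C)C)[N:3]1[CH2:9][CH2:8][C:1]([F:6])([F:2])[C@@H:7]([C@H:10]1[c:4]1ccc(cc1)C(F)(F)F)[CH2:11]C(=O)O`

No bond forms or breaks: this is a piperidine ring passing out of its chair. The moving atoms are C9, C8, C1, C7, C10 and N3, which make up the whole ring. C1 carries F2 and F6, C7 carries the acid arm through C11, C10 carries the aryl ring at C4 with its trifluoromethyl group, and N3 carries C5, a carbon bearing the tert-butyl alkyne and the trifluoropropyl chain. Behind the energies and coordinates stands a neural network potential named OrbMol v2. In the chair, F6 on C1 is axial, F2 on C1 is equatorial, C11 on C7 is equatorial, C4 on C10 is equatorial and C5 on N3 is equatorial. The path starts from this chair, which need not be the lower one.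

A forecast made from the drawing alone began from the unsubstituted parent ring and judged that leaving this comfortable chair, with the large groups on C7, C10 and N3 all equatorial, had to cost energy. The forecaster reasoned that the nitrogen trimmed the torsional cost a little, its bonds being shorter and its substituent free to invert. Crowding counted as well: the aryl group C4 sat between C11 and C5, with gauche strain along C7-C10 and C10-N3, and a twist promised to spread these neighbours apart. Eclipsing around C8-C1 and C1-C7 was taken to force the fluorines past neighbouring hydrogens and past C11 and to realign the carbon-fluorine dipoles, a modest charge for such small atoms, partly repaid as F6 shed its chair contacts. A possible contact of the acid side chain with fluorine or nitrogen in the twisted form was noted and not relied upon. The forecaster therefore placed the barrier a little below that of the parent ring and the twist-boat clearly above the chair, even with the relief around C10.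

The ring sets out as a chair and ends as a boat-like form. The total pucker of the ring moves from 0.56 Å through 0.55 Å at the top of the barrier to 0.70 Å. The angle sum at N3 is about 335° in the chair, 352° at the top of the barrier and about 350° in the boat-like form. Barriers count from the starting form, as gas-phase electronic energy, where nothing else is named. The calculation gives a 7.6 kcal/mol barrier in electronic energy. The barrier comes from a single initial conformer. On the barrier in electronic energy the forecaster said 9.5 kcal/mol, which is 1.9 kcal/mol too high. Alongside it stands a free energy barrier of 7.5 kcal/mol at 298 K (low modes treated after Grimme). Counted from the start, the final form is 4.0 kcal/mol higher in electronic energy. The guess of 4.5 kcal/mol for end minus start in electronic energy ended up 0.5 kcal/mol too high. The potential imitates ωB97M-V with def2-TZVPD. The free energy of the step at 298 K comes to 3.7 kcal/mol. The path assigns 3.6 kcal/mol in electronic energy for the reverse step. This is the first leg of a ring inversion; the way on to the other chair was not computed.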